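Which bonds have to be made and broken, between which labelled atoms, in `O=c1o[cH:7][cH:9][cH:1][cH:6]1.CNC(=O)[CH:8]=[CH2:3]>>CNC(=O)[C@H:8]1[C@@H:6]2C(=O)O[C@@H:7]([CH:9]=[CH:1]2)[CH2:3]1`? As drawn, from left to right, this step is a Diels-Alder reaction of a 2-pyrone with an alkene. Two bonds form, C6-C8 and C7-C3, and no bond breaks. C9-C7 and C6-C1 in the ring each drop to a single bond, C8-C3 in the alkene drops to a single bond, and C1-C9 rises to a double bond. On the left stands the pyrone, a ring of carbons closed by an oxygen, with a carbonyl carbon beside that oxygen. Its four other ring carbons carry one hydrogen each and run C7, C9, C1, C6 from the ring oxygen to the carbonyl carbon. Its partner is an acrylamide with one methyl group on nitrogen: C8 carries the amide carbonyl and one hydrogen, and C3 is the methylene end. C6-C8 joins the ring carbon beside the carbonyl to the amide-bearing carbon, and C7-C3 joins the ring carbon on oxygen to the methylene end. The product is a bicyclic lactone with C6 and C7 as bridgeheads and three bridges between them: the carbonyl carbon with the ring oxygen, C1 with C9, and C8 with C3. It is drawn with defined configuration at C6, C7 and C8. A reaction energy is the difference between the separate, relaxed molecules of the two sides; all energies are electronic energies in the gas phase; one set of geometries, optimised at B3LYP-D3(BJ)/def2-SVP, serves both levels. The reaction energy of this step is -26.5 kcal/mol at B3LYP-D3(BJ)/def2-SVP, -19.5 kcal/mol at B3LYP-D3(BJ)/def2-TZVP; that is a shift of +7.0 kcal/mol. For this class (317 counted steps), shifts run from +6.2 kcal/mol to +8.4 kcal/mol in eight cases of ten, with a median of +7.0 kcal/mol; among those counted, this step lies inside that span. With a further step of this class in hand, the estimate of the reaction energy at B3LYP-D3(BJ)/def2-TZVP is the value at B3LYP-D3(BJ)/def2-SVP plus 7.0 kcal/mol, give or take 1.4 kcal/mol, that span's farthest reach from its median; it is the shift's spread that the margin measures: how near either level comes to the true value is another matter. Worked on this step, -26.5 kcal/mol plus 7.0 kcal/mol makes -19.5 kcal/mol: the value at B3LYP-D3(BJ)/def2-TZVP, to the tenth. On the same geometries the more reliable ωB97M-V/def2-TZVP gives this step a reaction energy of -30.8 kcal/mol.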